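`O=[C:7]1[O:4][C@@H:5]2[CH:8]=[CH:9][C@@:2]1(Cl)[C:10](c1ccccn1)=[CH:11]2`

The bicyclic lactone has two bridgehead carbons. C2 bears a chlorine atom and is joined to the carbonyl carbon C7, while C5 bears a hydrogen atom and is joined to the ring oxygen O4. Next to C2 stands C10, which carries a pyridyl group and is double-bonded to C11; the other double bond of the six-membered ring joins C8 and C9. The step as drawn is `O=[C:7]1[O:4][C@@H:5]2[CH:8]=[CH:9][C@@:2]1(Cl)[C:10](c1ccccn1)=[CH:11]2>>O=[C:7]=[O:4].Cl[c:2]1[cH:9][cH:8][cH:5][cH:11][c:10]1-c1ccccn1`. As drawn, from left to right, this step is a retro-Diels-Alder loss of carbon dioxide from the bicyclic adduct of a 2-pyrone and an alkyne. Two bonds break, C2-C7 and C5-O4, so the lactone bridge leaves as carbon dioxide, and the six-membered ring remains as a benzene ring with the chlorine on C2 and the pyridyl group on C10.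

The forecaster reasoned that two very stable fragments would appear at once. The forecaster concluded that the reaction should be strongly downhill in electronic energy. The forecaster pictured a six-electron pericyclic process in a bicyclic cage, which should keep the barrier beneath that of an ordinary ester fragmentation. The forecaster thought that the chlorine and the pyridyl group should help. Both sigma bonds would still have to be substantially broken before the new ring paid anything back, so the forecaster judged that this stretching should set the height of the barrier.

What follows is electronic energy at ωB97M-V/def2-TZVP on geometries from B3LYP-D3(BJ)/def2-SVP in the gas phase wherever nothing else is named, with each barrier counted from the reactant at its lowest located minimum. The climb to the saddle point comes to a barrier of 17.3 kcal/mol in electronic energy above the reactant at its lowest located minimum at ωB97M-V/def2-TZVP//B3LYP-D3(BJ)/def2-SVP in the gas phase. On the height of this saddle point, the blind forecast of 26.0 kcal/mol for the barrier in electronic energy above the reactant at its lowest located minimum at ωB97M-V/def2-TZVP//B3LYP-D3(BJ)/def2-SVP in the gas phase lies 8.7 kcal/mol over the calculated value.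

Beside it stands a barrier of 15.7 kcal/mol in electronic energy with zero-point energy above the reactant at its lowest located minimum at ωB97M-V/def2-TZVP//B3LYP-D3(BJ)/def2-SVP in the gas phase. Next comes a barrier of 15.9 kcal/mol in enthalpy above the reactant at its lowest located minimum at ωB97M-V/def2-TZVP//B3LYP-D3(BJ)/def2-SVP in the gas phase. The calculation continues with a barrier of 15.6 kcal/mol in free energy (harmonic, 1 atm) above the reactant at its lowest located minimum at ωB97M-V/def2-TZVP//B3LYP-D3(BJ)/def2-SVP in the gas phase. The treatment of low modes after Grimme gives each vibration an entropy between that of a harmonic oscillator and that of a free rotor, closer to the rotor the softer the vibration, while zero-point energy and enthalpy stay harmonic. That treatment leaves a barrier of 15.6 kcal/mol in free energy (low modes after Grimme, 1 atm) above the reactant at its lowest located minimum at ωB97M-V/def2-TZVP//B3LYP-D3(BJ)/def2-SVP in the gas phase. The other standard state yields a barrier of 15.6 kcal/mol in free energy (harmonic, 1 M) above the reactant at its lowest located minimum at ωB97M-V/def2-TZVP//B3LYP-D3(BJ)/def2-SVP in the gas phase. With both changes in place, the climb stands as a barrier of 15.6 kcal/mol in free energy (low modes after Grimme, 1 M) above the reactant at its lowest located minimum at ωB97M-V/def2-TZVP//B3LYP-D3(BJ)/def2-SVP in the gas phase.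

The path ends in a reaction energy in electronic energy between the minima at the two ends of the path at ωB97M-V/def2-TZVP//B3LYP-D3(BJ)/def2-SVP in the gas phase that comes to -51.5 kcal/mol. The calculation also has a reaction energy in electronic energy between the minima at the two ends of the path at B3LYP-D3(BJ)/def2-SVP in the gas phase that comes to -57.2 kcal/mol. The two products, once apart, show a reaction energy in electronic energy between the separate, relaxed molecules of the two sides at ωB97M-V/def2-TZVP//B3LYP-D3(BJ)/def2-SVP in the gas phase that comes to -48.0 kcal/mol. The blind forecast of -55.0 kcal/mol for the reaction energy in electronic energy between the separate, relaxed molecules of the two sides at ωB97M-V/def2-TZVP//B3LYP-D3(BJ)/def2-SVP in the gas phase lies 7.0 kcal/mol under the calculated value.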